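`FC(F)(F)[C:3]#[N+:2][O-:7].O=C1C=CC(=O)[CH:1]=[C:9]1Cl`

Before any number is trusted, what has to happen to the atoms? Two new bonds are needed: C3-C1 forms and O7-C9 forms. The partners are `FC(F)(F)[C:3]#[N+:2][O-:7]`, in which C3 carries the trifluoromethyl group and O7 the formal negative charge, and `O=C1C=CC(=O)[CH:1]=[C:9]1Cl`, in which C9 carries the chlorine atom and C1 a hydrogen atom. In the product `O=C1C=CC(=O)[C@H:1]2[C:3](C(F)(F)F)=[N:2][O:7][C@@:9]12Cl` the drawn triple bond C3-N2 drops to a double bond, and C1-C9 drops to a single bond. At the saddle point the reacting atoms C1, C3, N2, O7 and C9 form a ring of five atoms.

Where do the geometries come from? The saddle point and the minima on both sides of it were optimised at B3LYP-D3(BJ)/def2-SVP in the gas phase. The two other levels are single points on those same structures.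

What has to be fixed before an energy means anything? The convention: barriers are counted from the separated molecules; unless something else is named they are given in electronic energy, in the gas phase, at B3LYP-D3(BJ)/def2-SVP.

Now the sceptic's real question. How far does the barrier of this step depend on the level that is named with it? In which direction does each change of level act, and by how much?

Take the level with the same basis set to begin with: set against B3LYP-D3(BJ)/def2-SVP, B3LYP/def2-SVP//B3LYP-D3(BJ)/def2-SVP raises the barrier, counted from the separated molecules, by 8.5 kcal/mol, both in electronic energy in the gas phase. Then comes the remaining level, and here set against B3LYP-D3(BJ)/def2-SVP, M06-2X/6-31G(d)//B3LYP-D3(BJ)/def2-SVP raises the barrier, counted from the separated molecules, by 3.8 kcal/mol, both in electronic energy in the gas phase.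

What are the barriers themselves, in that same order of levels? At the geometry's own level the calculation finds a 5.6 kcal/mol barrier in electronic energy above the separated molecules at B3LYP-D3(BJ)/def2-SVP in the gas phase. The second entry is a 14.2 kcal/mol barrier in electronic energy above the separated molecules at B3LYP/def2-SVP//B3LYP-D3(BJ)/def2-SVP in the gas phase. The third entry is a 9.5 kcal/mol barrier in electronic energy above the separated molecules at M06-2X/6-31G(d)//B3LYP-D3(BJ)/def2-SVP in the gas phase.

And what does the step give back once the isoxazoline ring is closed? For the geometry's own level the computed answer is a reaction energy in electronic energy between the separate, relaxed molecules of the two sides at B3LYP-D3(BJ)/def2-SVP in the gas phase that comes to -37.9 kcal/mol. Next stands a reaction energy in electronic energy between the separate, relaxed molecules of the two sides at B3LYP/def2-SVP//B3LYP-D3(BJ)/def2-SVP in the gas phase that comes to -30.0 kcal/mol. The series closes with a reaction energy in electronic energy between the separate, relaxed molecules of the two sides at M06-2X/6-31G(d)//B3LYP-D3(BJ)/def2-SVP in the gas phase that comes to -48.8 kcal/mol.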